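`C/[CH:9]=[C:5](/O)[C:7](O)(O)[CH:4]=O`

Question: which bonds change in this step, how far is its barrier corrected, and what margin does a further step of its class call for?

The bonds change in a ring of four atoms at the saddle point, C4, C7, C5 and C9, in the step `C/[CH:9]=[C:5](/O)[C:7](O)(O)[CH:4]=O>>C[C@@H:9]([CH:4]=O)[C:5](O)=[C:7](O)O`.

The class of this step gathers steps that start from one molecule, drawn from two public data sets and recomputed at one level, in each of which, as here, a carbon-carbon bond forms, a carbon-carbon bond breaks, a carbon-carbon single bond becomes a double bond and a carbon-carbon double bond becomes a single bond. For the class it counts which bonds change and which of them share an atom, nothing else in the molecule; no member has more than 10 non-hydrogen atoms.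

The reactant is an uncharged open chain of five carbons. A methyl group stands on C9, which also bears one hydrogen and is doubly bonded to C5. C5 bears one hydroxyl group and is singly bonded to C7. C7 bears two hydroxyl groups and is singly bonded to C4, the carbon of an aldehyde group, which bears one hydrogen and is doubly bonded to oxygen.

In this step the C7-C4 bond breaks and the C4-C9 bond forms. The C5-C9 bond drops to a single bond, and the C7-C5 bond rises to a double bond.

In the product the aldehyde group stands on C9, which now bears the methyl group, one hydrogen, C4 and C5 and is drawn as a stereocentre. The new double bond joins C5, with its one hydroxyl group, to C7, with its two.

Both barriers count from the minimum at the reactant end of the path, at B3LYP-D3(BJ)/def2-SVP, with geometries and harmonic frequencies of that level, as an ideal gas at 298.15 K and 1 atm; in this class one molecule passes through the saddle point. From electronic to Gibbs free energy a barrier adds three changes: zero-point energy, thermal enthalpy, and entropy times minus the temperature. A correction of +1.0 kcal/mol leads from this step's barrier of 40.7 kcal/mol in electronic energy to 41.7 kcal/mol in free energy. 812 steps counted for the class: a median correction of -2.1 kcal/mol, four in five between -3.8 kcal/mol and -0.1 kcal/mol; this step's correction lies over that range. With 2.1 kcal/mol taken off, the electronic barrier met the barrier in free energy within 2.0 kcal/mol in at least four of five counted steps; the same serves for a further step of the class. On this step the rule predicts 38.6 kcal/mol, the calculation finds 41.7 kcal/mol, 3.1 kcal/mol away, outside the margin.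

How often such an estimate holds was counted on some computed cases of the class; for further cases it may hold less often.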